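Notes on this step, for later. The ring in which the bonds change has six atoms at the saddle point, arranged as a chair, and they are the six mapped atoms of `COC/[CH:3]=[CH:4]/[CH2:5][O:7][C:8](N(C)C)=[CH2:2]>>COC[C@H:3]([CH2:2][C:8](N(C)C)=[O:7])[CH:4]=[CH2:5]`.

The left side is an open chain, so read it atom by atom. C2 is a terminal methylene, double-bonded to C8. C8 also carries the dimethylamino group and O7. O7 links C8 to C5, and C5 is a methylene attached to C4. C4 is double-bonded to C3, drawn trans, and C3 bears the methoxymethyl group. Walking along gives the sequence C2, C8, O7, C5, C4, C3, with a double bond at each end of the chain and O7-C5 as the middle bond of the five. The two outer carbons, C2 and C3, are the pair that must meet.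

Now the right side. C2-C3 forms, and O7-C5 breaks. C8-O7 rises to a double bond, so C8 is now the carbonyl carbon of a dimethylamide group. C5-C4 rises to a double bond, so C4 and C5 make up a vinyl group on C3. C2-C8 drops to a single bond, and C4-C3 drops to a single bond. C2 has gone from terminal alkene carbon to a methylene between C3 and C8, while C5 has gone from a methylene on oxygen to the terminal carbon of the vinyl group.

The dimethylamino group stays on C8 on both sides, and the methoxymethyl group stays on C3. C3 now has four different substituents: hydrogen, the methoxymethyl group, the vinyl group and C2, so the right side is drawn with a stereocentre at C3. Both sides are neutral, with no formal charge drawn on any atom.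

Each number in a solvent rests on single points at the gas-phase geometries, in electronic energy at B3LYP-D3(BJ)/def2-SVP, and is set against the gas phase; the barrier is counted from the minimum at the reactant end of the path; up to 0.5 kcal/mol counts as about the same. The calculation gives a barrier of 18.7 kcal/mol in the gas phase. In kcal/mol, acetonitrile moves the barrier down 0.1 in the conductor-like model and up 0.3 in SMD, toluene down 0.1 and up 0.1: none by more than 0.5, so all four count as about the same as in the gas phase. The charges are IAO charges. The labelled atoms are the chain as drawn, C2, C8, O7, C5, C4 and C3, where C2-C3 forms, O7-C5 breaks, C8-O7 and C5-C4 gain double-bond character, and C2-C8 and C4-C3 drop to single bonds. Signs aside, the labelled atoms bear 0.13 e more charge at the transition state than at the reactant end of the path. Of every 100 of the 2,962 steps computed alike whose labelled atoms bear over 0.10 e more charge, signs aside, at the transition state, acetonitrile in the conductor-like model lowers the barrier in 71, leaves it about the same in 20 and raises it in 9: this step is one of the 20 with about the same barrier; in SMD acetonitrile leaves this step's barrier about the same.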